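`c1ccc([C:5]#[N+:4][CH2-:3])cc1.Fc1cccc([C:1]#[CH:9])c1>>Fc1cccc([C:1]2=[CH:9][CH2:3][N:4]=[C:5]2c2ccccc2)c1`

`[CH:5]#[N+:4][CH2-:3].Fc1cccc([C:1]#[CH:9])c1>>Fc1cccc([C:1]2=[CH:9][CH2:3][N:4]=[CH:5]2)c1`

Taken from left to right as drawn, each of the two reactions is a 1,3-dipolar cycloaddition of a nitrile ylide to an alkyne.

Both the phenyl member and the hydrogen member take the same alkyne on the left-hand side: C1 is triply bonded to C9, C9 bears a hydrogen, and C1 bears a benzene ring with a fluorine in the meta position to that attachment. The second molecule on the left-hand side of each member is a nitrile ylide with the chain C5, N4, C3, in which N4 carries a formal positive charge and the methylene end C3 a formal negative charge. The right-hand side of each reaction is one molecule, free of formal charges, with a five-membered ring of four carbons and one nitrogen. Two bonds form, the same two in both members: C5-C1 and C3-C9, neither of which exists on the left-hand side. The C1-C9 triple bond is gone, and a double bond joins these two atoms on the right-hand side. The carbon-nitrogen triple bond of the ylide is gone as well, and a carbon-nitrogen double bond stands in the ring. The one group that is changed is the substituent on C5: a phenyl group in the phenyl member, a hydrogen in the hydrogen member. On both sides it sits directly on C5, an atom whose bonds change: at the end of the ylide chain on the left-hand side, and on the ring carbon joined to C1 on the right-hand side.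

A difference of 1.0 kcal/mol or less is too close to call; above that, the lower reaction energy is the more negative or less positive one; a reaction energy is, for both members, the difference between the separate, relaxed molecules of the two sides, left-hand side subtracted from right-hand side; the structures of reactants and products were optimised once, at B3LYP-D3(BJ)/def2-SVP, and their harmonic frequencies come from that level too; only the kind of energy changes; level and medium stay B3LYP-D3(BJ)/def2-SVP and the gas phase; in the free energies the temperature is 298.15 K and each molecule is an ideal gas at 1 atm; where two molecules become one, the free motion of two is traded for vibration in one, and the entropy so lost puts the reaction energy in free energy above the electronic one.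

The phenyl member has a reaction energy of -91.3 kcal/mol in electronic energy, the hydrogen member one of -92.2 kcal/mol; with a difference of 0.9 kcal/mol no lower member is named.

In free energy the phenyl member shows a reaction energy of -71.6 kcal/mol, the hydrogen member one of -73.4 kcal/mol, so that the hydrogen member lies 1.8 kcal/mol lower.

The hydrogen member's reaction energy less the phenyl member's equals the energy of an exchange on paper, in which the hydrogen member's reaction runs forwards and the phenyl member's backwards.

The step from electronic energy to free energy changes the reaction energy of the phenyl member by +19.7 kcal/mol and that of the hydrogen member by +18.8 kcal/mol; that takes the difference from -0.9 kcal/mol to -1.8 kcal/mol: a change of 0.9 kcal/mol.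

For this class the count runs over 330 pairs, which draw on 305 reactions: the median sizes are 19.2 kcal/mol for the shift of a reaction energy and 0.4 kcal/mol for the change of a difference; in eight pairs out of ten the change stays at 0.8 kcal/mol or less; a lower member can be named in electronic energy in 193 pairs: in free energy the same member is lower in 169, the other in none, and the call is too close in 24; this pair was itself counted for the class.

In the case of one more pair from this class, no correction is applied: the difference in electronic energy is taken over in free energy, and eight times out of ten that misses by 0.8 kcal/mol or less; of the 193 ranked pairs the ranking survives in 169; one reaction energy alone shifts by 19.2 kcal/mol in the median, at least double the 0.4 kcal/mol of a difference; the counts compare one setting with the other and give no verdict on the harmonic treatment.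

Held against that rule, this pair's difference changes by 0.9 kcal/mol, outside the rule's 0.8 kcal/mol; no ranking can be given in electronic energy; in free energy the hydrogen member is the lower.

How often such an estimate holds was counted on some computed cases of the class; for further cases it may hold less often.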